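On sight of `CC(C)Cc1ccc[n:7][c:2]1[N:3]=[N+:9]=[N-:8]>>CC(C)Cc1ccc[n:7]2[c:2]1[n:3][n:9][n:8]2`, attention goes straight to the ring nitrogen N7 and the azide end N8, the two atoms that the drawing joins by a new bond. The step drawn here, read from left to right, is an azide-tetrazole ring closure. The product carries a five-membered ring of four nitrogens and one carbon, fused to the six-membered ring of the reactant. The isobutyl group stays on the six-membered ring at both ends of the step.

The forecaster reasoned that the lone pair of N7 would attack N8. The forecaster judged the ring nitrogen a moderate nucleophile and the azide end a fairly weak electrophile, so a real barrier should remain. The forecaster argued that the closure would be helped by two things: the azide would be held close to N7 within one molecule, and a stabilised ring would form. The isobutyl group was thought to be too remote to have any influence, though it is in fact ortho to the azide, not remote from it. The forecaster reasoned that the new bond would outweigh what the azide gives up, and it expected a downhill step. The forecaster expected the azide to need only a modest bend, and it pictured N7-N8 as still long at the transition state. The forecaster concluded from the downhill step and the long forming bond that the transition state would be early.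

In the calculation, the path runs in one stage, and its transition state has a single imaginary frequency of 270i cm-1. For the energies, barriers are counted from the reactant at its lowest located minimum; unless something else is named they are given in electronic energy, in the gas phase, at ωB97M-V/def2-TZVP//B3LYP-D3(BJ)/def2-SVP. The climb comes out as a 19.9 kcal/mol barrier in electronic energy above the reactant at its lowest located minimum at ωB97M-V/def2-TZVP//B3LYP-D3(BJ)/def2-SVP in the gas phase. The blind forecast of 20.0 kcal/mol for the barrier in electronic energy above the reactant at its lowest located minimum at ωB97M-V/def2-TZVP//B3LYP-D3(BJ)/def2-SVP in the gas phase was 0.1 kcal/mol too high, which counts as a hit. For the step as a whole, the calculation gives a reaction energy of -6.2 kcal/mol in electronic energy between the separate, relaxed molecules of the two sides at ωB97M-V/def2-TZVP//B3LYP-D3(BJ)/def2-SVP in the gas phase.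

The optimised structure of the transition state has N7-N8 measuring 2.00 Å at the transition state. The forecast of 1.95 Å for N7-N8 was 0.05 Å too short, which counts as a hit. The closed ring has N7-N8 measuring 1.35 Å at the product end of the path.

For bonding and electron distribution, by bond order is meant the Wiberg bond order in the IAO basis, by charge the IAO charge, at B3LYP-D3(BJ)/def2-SVP. The two atoms of the new bond have N7 with a charge of -0.31 e at the reactant end of the path and N8 with a charge of -0.14 e. They then carry N7 with a charge of -0.18 e at the transition state and N8 with a charge of -0.08 e. The bonds of the closing ring appear with N7-N8 with a bond order of 0.43, C2-N3 with a bond order of 1.16 and N9-N8 with a bond order of 2.10. N7-N8 has made 35% of its change in bond order. The blind forecast that the transition state would be early holds: the transition state is early.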